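`CCC[C:6](=O)[O:1]/[C:7](C)=[N:9]/CC`

Look at the groups first. C6 carries a propyl chain and a carbonyl oxygen, and it is tied to O1. C7 carries a methyl group, holds O1 on one side and a double bond to N9 on the other, and N9 bears an ethyl group. The drawn step is `CCC[C:6](=O)[O:1]/[C:7](C)=[N:9]/CC>>CCC[C:6](=O)[N:9](CC)[C:7](C)=[O:1]`. As drawn, from left to right, this step is a Mumm rearrangement. Reading the two sides, N9-C6 forms and O1-C6 breaks, and C7-O1 rises to a double bond and C7-N9 drops to a single bond. The acyl group thus moves from O1 to N9.

The forecaster pictured N9 using its lone pair to attack C6 in one shift, through a cycle of N9, C7, O1 and C6. It reasoned that such a cycle would be costly and that an imine nitrogen would be only a moderate attacker. The forecaster expected the frame to hold the lone pair close to C6, and that should help. From this balance the forecaster guessed a figure for the barrier. For the overall energy, the forecaster expected a clearly downhill step. It reasoned that at C7 a carbon-oxygen double bond and a carbon-nitrogen single bond would replace a carbon-nitrogen double bond and a carbon-oxygen single bond. The forecaster argued that a nitrogen lone pair shared over two carbonyl groups should give extra stabilisation.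

Now to the energies: unless the sentence names something else, read every energy as electronic energy at ωB97M-V/def2-TZVP on geometries from B3LYP-D3(BJ)/def2-SVP in the gas phase and every barrier as measured from the reactant at its lowest located minimum. Reaching the saddle point costs a 19.6 kcal/mol barrier in electronic energy above the reactant at its lowest located minimum at ωB97M-V/def2-TZVP//B3LYP-D3(BJ)/def2-SVP in the gas phase. The blind forecast of 27.0 kcal/mol for the barrier in electronic energy above the reactant at its lowest located minimum at ωB97M-V/def2-TZVP//B3LYP-D3(BJ)/def2-SVP in the gas phase lies 7.4 kcal/mol over the calculated value. The other kinds of energy start from this figure. Next comes an 18.5 kcal/mol barrier in electronic energy with zero-point energy above the reactant at its lowest located minimum at ωB97M-V/def2-TZVP//B3LYP-D3(BJ)/def2-SVP in the gas phase. Enthalpy gives an 18.4 kcal/mol barrier in enthalpy above the reactant at its lowest located minimum at ωB97M-V/def2-TZVP//B3LYP-D3(BJ)/def2-SVP in the gas phase. The harmonic free energy shows a 19.0 kcal/mol barrier in free energy (harmonic, 1 atm) above the reactant at its lowest located minimum at ωB97M-V/def2-TZVP//B3LYP-D3(BJ)/def2-SVP in the gas phase. Grimme's treatment of the low modes gives an 18.8 kcal/mol barrier in free energy (low modes after Grimme, 1 atm) above the reactant at its lowest located minimum at ωB97M-V/def2-TZVP//B3LYP-D3(BJ)/def2-SVP in the gas phase.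

The standard state of a dissolved species is the reference concentration at which its free energy is counted, a mole per litre. On that footing the harmonic treatment has a 19.0 kcal/mol barrier in free energy (harmonic, 1 M) above the reactant at its lowest located minimum at ωB97M-V/def2-TZVP//B3LYP-D3(BJ)/def2-SVP in the gas phase. The low-mode treatment then has an 18.8 kcal/mol barrier in free energy (low modes after Grimme, 1 M) above the reactant at its lowest located minimum at ωB97M-V/def2-TZVP//B3LYP-D3(BJ)/def2-SVP in the gas phase.

Every barrier so far counts from the reactant at its lowest located minimum. The minimum at the reactant end of the path offers a starting point of its own, with a 17.2 kcal/mol barrier in electronic energy above the minimum at the reactant end of the path at ωB97M-V/def2-TZVP//B3LYP-D3(BJ)/def2-SVP in the gas phase.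

The step ends with a -16.0 kcal/mol reaction energy in electronic energy between the reactant and the product, each at its lowest located minimum at ωB97M-V/def2-TZVP//B3LYP-D3(BJ)/def2-SVP in the gas phase. The blind forecast of -14.0 kcal/mol for the reaction energy in electronic energy between the reactant and the product, each at its lowest located minimum at ωB97M-V/def2-TZVP//B3LYP-D3(BJ)/def2-SVP in the gas phase lies 2.0 kcal/mol over the calculated value and counts as a hit. The path itself shows a -18.4 kcal/mol reaction energy in electronic energy between the minima at the two ends of the path at ωB97M-V/def2-TZVP//B3LYP-D3(BJ)/def2-SVP in the gas phase. The geometry method records a -20.6 kcal/mol reaction energy in electronic energy between the minima at the two ends of the path at B3LYP-D3(BJ)/def2-SVP in the gas phase.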